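Two bonds have to break in `O=[S:5]1(=O)[CH2:7][CH:2]=[C:9](c2ncco2)[C@H:1]1c1ccccc1>>O=[S:5]=O.c1ccc(/[CH:1]=[C:9](\c2ncco2)[CH:2]=[CH2:7])cc1`: C7-S5 and C1-S5. Both tie the sulfur atom S5 into the five-membered ring, whose atoms run S5, C7, C2, C9, C1. C1 carries the phenyl group, C9 carries the oxazole ring, and the ring double bond lies between C2 and C9. The sulfur leaves with its two oxygens, while the four carbons C7, C2, C9 and C1 stay linked as an open chain. In that chain C7-C2 rises to a double bond, C9-C1 rises to a double bond and C2-C9 drops to a single bond. The step drawn here, read from left to right, is a cheletropic loss of sulfur dioxide from a 3-sulfolene to a diene.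

The saddle point and the minima on both sides were optimised at B3LYP-D3(BJ)/def2-SVP, in the gas phase. Every other level taken up here is a single point on those optimised structures. How high is the barrier at the geometry's own level? How far does the number differ from one level to the next, and what becomes of the reaction energy? Barriers are counted from the reactant at its lowest located minimum; unless something else is named they are given in electronic energy, in the gas phase, at B3LYP-D3(BJ)/def2-SVP.

For breaking both carbon-sulfur bonds, the calculation gives an 18.3 kcal/mol barrier in electronic energy above the reactant at its lowest located minimum at B3LYP-D3(BJ)/def2-SVP in the gas phase. The step as a whole carries a 10.3 kcal/mol reaction energy in electronic energy between the separate, relaxed molecules of the two sides at B3LYP-D3(BJ)/def2-SVP in the gas phase.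

The first change touches the basis set alone. The single point for the saddle point yields a 23.1 kcal/mol barrier in electronic energy above the reactant at its lowest located minimum at B3LYP-D3(BJ)/def2-TZVP//B3LYP-D3(BJ)/def2-SVP in the gas phase. For the step as a whole it yields a 13.8 kcal/mol reaction energy in electronic energy between the separate, relaxed molecules of the two sides at B3LYP-D3(BJ)/def2-TZVP//B3LYP-D3(BJ)/def2-SVP in the gas phase. Set against B3LYP-D3(BJ)/def2-SVP, B3LYP-D3(BJ)/def2-TZVP//B3LYP-D3(BJ)/def2-SVP raises the barrier, counted from the reactant at its lowest located minimum, by 4.8 kcal/mol, both in electronic energy in the gas phase.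

A further basis set comes in next. The saddle point now stands at a 20.4 kcal/mol barrier in electronic energy above the reactant at its lowest located minimum at B3LYP/6-31G(d)//B3LYP-D3(BJ)/def2-SVP in the gas phase. The two sides are separated by a 4.6 kcal/mol reaction energy in electronic energy between the separate, relaxed molecules of the two sides at B3LYP/6-31G(d)//B3LYP-D3(BJ)/def2-SVP in the gas phase. Set against B3LYP-D3(BJ)/def2-SVP, B3LYP/6-31G(d)//B3LYP-D3(BJ)/def2-SVP raises the barrier, counted from the reactant at its lowest located minimum, by 2.1 kcal/mol, both in electronic energy in the gas phase.

Two further levels remain. The single points at the first of them return a 29.6 kcal/mol barrier in electronic energy above the reactant at its lowest located minimum at M06-2X/def2-TZVP//B3LYP-D3(BJ)/def2-SVP in the gas phase, and for the whole step they return a 17.0 kcal/mol reaction energy in electronic energy between the separate, relaxed molecules of the two sides at M06-2X/def2-TZVP//B3LYP-D3(BJ)/def2-SVP in the gas phase. Set against B3LYP-D3(BJ)/def2-SVP, M06-2X/def2-TZVP//B3LYP-D3(BJ)/def2-SVP raises the barrier, counted from the reactant at its lowest located minimum, by 11.3 kcal/mol, both in electronic energy in the gas phase.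

At the second of them the saddle point comes out with a 28.1 kcal/mol barrier in electronic energy above the reactant at its lowest located minimum at ωB97X-D/6-311+G(d,p)//B3LYP-D3(BJ)/def2-SVP in the gas phase, and the step as a whole with a 13.9 kcal/mol reaction energy in electronic energy between the separate, relaxed molecules of the two sides at ωB97X-D/6-311+G(d,p)//B3LYP-D3(BJ)/def2-SVP in the gas phase. Set against B3LYP-D3(BJ)/def2-SVP, ωB97X-D/6-311+G(d,p)//B3LYP-D3(BJ)/def2-SVP raises the barrier, counted from the reactant at its lowest located minimum, by 9.8 kcal/mol, both in electronic energy in the gas phase.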